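`C/[C:4]([CH3:8])=[C:2](\c1c(F)c(F)c(F)c(F)c1F)[CH:7]=[O:9]`

Notes to self on the pentafluorophenyl enal. Start with what is attached where. C2 carries the ring with its five fluorines and the aldehyde carbon C7, and O9 is the oxygen on C7. C2 is double-bonded to C4, and C4 carries two methyl groups. One of those, C8, holds H8. The step as drawn: `C/[C:4]([CH3:8])=[C:2](\c1c(F)c(F)c(F)c(F)c1F)[CH:7]=[O:9]>>C[C:4](=[CH2:8])/[C:2](c1c(F)c(F)c(F)c(F)c1F)=[CH:7]\[OH:9]`.

Reading across the arrow, H8-C8 breaks and H8-O9 forms. C8-C4 rises to a double bond and C4-C2 drops to a single bond. C2-C7 rises to a double bond and C7-O9 drops to a single bond. The ring with its fluorines stays on C2 on both sides, and the second methyl group stays on C4.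

The step drawn here, read from left to right, is a [1,5] sigmatropic shift of hydrogen from a methyl group, cis to the carbonyl group, to the oxygen of an enone or enal, giving a dienol.

The saddle point and the minima on both sides were optimised at B3LYP-D3(BJ)/def2-SVP in the gas phase. Every other level here is a single point on those geometries. Questions for these notes: how high is the barrier at each level? What reaction energy does each level give? And how large is the shift from the geometry's own level to each of the others?

Read every energy as electronic energy at B3LYP-D3(BJ)/def2-SVP in the gas phase unless the sentence names something else, and every barrier as measured from the reactant at its lowest located minimum.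

Barriers, single points first. Moving H8 from C8 to O9 costs a 29.2 kcal/mol barrier at ωB97M-V/def2-TZVP//B3LYP-D3(BJ)/def2-SVP in the gas phase, in electronic energy, above the reactant at its lowest located minimum. The other single-point level puts the same step at a 29.4 kcal/mol barrier at ωB97X-D/def2-TZVP//B3LYP-D3(BJ)/def2-SVP in the gas phase, in electronic energy, above the reactant at its lowest located minimum. The geometry's own level has a 25.7 kcal/mol barrier at B3LYP-D3(BJ)/def2-SVP in the gas phase, in electronic energy, above the reactant at its lowest located minimum.

Now the product side, with the dienol set against the enal, in the same order of levels. The first single-point level has an 8.6 kcal/mol reaction energy at ωB97M-V/def2-TZVP//B3LYP-D3(BJ)/def2-SVP in the gas phase, in electronic energy, between the reactant and the product, each at its lowest located minimum. The second has a 9.5 kcal/mol reaction energy at ωB97X-D/def2-TZVP//B3LYP-D3(BJ)/def2-SVP in the gas phase, in electronic energy, between the reactant and the product, each at its lowest located minimum. The geometry's own level has a 9.5 kcal/mol reaction energy at B3LYP-D3(BJ)/def2-SVP in the gas phase, in electronic energy, between the reactant and the product, each at its lowest located minimum.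

Then the shifts of the barrier, level by level. Taking the first pair, from B3LYP-D3(BJ)/def2-SVP to ωB97M-V/def2-TZVP//B3LYP-D3(BJ)/def2-SVP the barrier, counted from the reactant at its lowest located minimum, rises by 3.5 kcal/mol; both barriers are in electronic energy in the gas phase. Taking the second pair, from B3LYP-D3(BJ)/def2-SVP to ωB97X-D/def2-TZVP//B3LYP-D3(BJ)/def2-SVP the barrier, counted from the reactant at its lowest located minimum, rises by 3.7 kcal/mol; both barriers are in electronic energy in the gas phase.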